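Let us start with what is drawn on the board, `Fc1cc(F)cc([C:2]([CH2:7][O:1][CH:8]=[CH2:9])=[CH2:5])c1`. O1 links the methylene C7 on one side to the vinyl carbon C8 on the other. C8 is doubly bonded to the terminal methylene C9. C7 hangs on C2, and C2 carries the difluorophenyl ring and a double bond to the methylene C5. On the way to `Fc1cc(F)cc([C:2](=[CH2:7])[CH2:5][CH2:9][CH:8]=[O:1])c1`, C9-C5 forms and O1-C7 breaks. C8-O1 rises to a double bond, and C7-C2 rises to a double bond. C9-C8 drops to a single bond, and C2-C5 drops to a single bond. At the saddle point the reacting atoms form a ring of six atoms, a chair.

What would we say with no computer at hand? The forecaster reasoned that the aryl ring stays conjugated with an alkene on both sides, so that it should change the reaction energy only slightly. It expected the strong carbonyl bond to make the step clearly exothermic. For the climb, the forecaster thought of an unsubstituted vinyl part with nothing polarizing the new bond. It expected the aryl group on C2 to bring the barrier down a bit, toward the lower end of pericyclic values.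

Now we need a convention: what follows is electronic energy at ωB97M-V/def2-TZVP on geometries from B3LYP-D3(BJ)/def2-SVP in the gas phase wherever nothing else is named, with each barrier counted from the reactant at its lowest located minimum. For this chair we then write down a barrier of 32.0 kcal/mol in electronic energy above the reactant at its lowest located minimum at ωB97M-V/def2-TZVP//B3LYP-D3(BJ)/def2-SVP in the gas phase. On the height of the climb, the blind forecast of 28.0 kcal/mol for the barrier in electronic energy above the reactant at its lowest located minimum at ωB97M-V/def2-TZVP//B3LYP-D3(BJ)/def2-SVP in the gas phase lies 4.0 kcal/mol under the calculated value. The blind forecast of -18.0 kcal/mol for the reaction energy in electronic energy between the separate, relaxed molecules of the two sides at ωB97M-V/def2-TZVP//B3LYP-D3(BJ)/def2-SVP in the gas phase lies 0.5 kcal/mol over the calculated value and counts as a hit.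

That same saddle point carries other numbers. Next to the bare value we put a barrier of 30.6 kcal/mol in electronic energy with zero-point energy above the reactant at its lowest located minimum at ωB97M-V/def2-TZVP//B3LYP-D3(BJ)/def2-SVP in the gas phase. Thermal terms bring us to a barrier of 30.2 kcal/mol in enthalpy above the reactant at its lowest located minimum at ωB97M-V/def2-TZVP//B3LYP-D3(BJ)/def2-SVP in the gas phase. With entropy included we have a barrier of 31.7 kcal/mol in free energy (harmonic, 1 atm) above the reactant at its lowest located minimum at ωB97M-V/def2-TZVP//B3LYP-D3(BJ)/def2-SVP in the gas phase. The treatment after Grimme lets each vibration's entropy lie between that of a harmonic oscillator and that of a free rotor, closer to the rotor the softer the vibration, while zero-point energy and enthalpy stay harmonic. With it the calculation finds a barrier of 31.4 kcal/mol in free energy (low modes after Grimme, 1 atm) above the reactant at its lowest located minimum at ωB97M-V/def2-TZVP//B3LYP-D3(BJ)/def2-SVP in the gas phase. In the other standard state we read a barrier of 31.4 kcal/mol in free energy (low modes after Grimme, 1 M) above the reactant at its lowest located minimum at ωB97M-V/def2-TZVP//B3LYP-D3(BJ)/def2-SVP in the gas phase.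

Then the level, on fixed geometries: keeping the structures of the saddle point and of the minima on both sides as B3LYP-D3(BJ)/def2-SVP gave them, the barrier in electronic energy above the reactant at its lowest located minimum in the gas phase is 27.9 kcal/mol at B3LYP-D3(BJ)/def2-SVP, 29.1 kcal/mol at B3LYP/6-31G(d), 31.9 kcal/mol at M06-2X/6-311+G(d,p), 28.2 kcal/mol at PBE0-D3(BJ)/def2-TZVP and 32.0 kcal/mol at ωB97M-V/def2-TZVP. Against the geometry's own level, in electronic energy in the gas phase, the change from B3LYP-D3(BJ)/def2-SVP to M06-2X/6-311+G(d,p)//B3LYP-D3(BJ)/def2-SVP raises the barrier, counted from the reactant at its lowest located minimum, by 4.1 kcal/mol. Finally the medium. For the first solvent, going from the gas phase to the SMD (solvation model based on density) continuum model of toluene at B3LYP-D3(BJ)/def2-SVP, in electronic energy, lowers the barrier, counted from the reactant at its lowest located minimum, by 1.2 kcal/mol. For the second, going from the gas phase to the SMD (solvation model based on density) continuum model of acetonitrile at B3LYP-D3(BJ)/def2-SVP, in electronic energy, lowers the barrier, counted from the reactant at its lowest located minimum, by 2.1 kcal/mol.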